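`[CH3:8][OH:4].CC(C)(c1cccc(Cl)c1)[CH:2]=[O:1]`

Four bonds to hydrogen are at stake, H8-C2, H4-O1, H8-C8 and O4-H4, in the reaction `[CH3:8][OH:4].CC(C)(c1cccc(Cl)c1)[CH:2]=[O:1]>>[CH2:8]=[O:4].CC(C)(c1cccc(Cl)c1)[CH2:2][OH:1]`. The step drawn here, read from left to right, is an uncatalysed transfer of two hydrogens from an alcohol to a carbonyl group. The alcohol is methanol, `[CH3:8][OH:4]`: C8 carries three hydrogens, among them H8, and is bonded to O4, which carries H4. The carbonyl partner is the aldehyde `CC(C)([CH:2]=[O:1])c1cccc(Cl)c1`: C2 is double-bonded to O1 and carries one hydrogen and a quaternary carbon. That quaternary carbon bears two methyl groups and a benzene ring with a chlorine in the meta position. On the carbon side, the H8-C8 bond breaks and the H8-C2 bond forms, which transfers H8 from one carbon to another. On the oxygen side, the O4-H4 bond breaks and the H4-O1 bond forms, which transfers H4 from one oxygen to another. C8-O4 rises to a double bond, and C2-O1 drops to a single bond. The products are formaldehyde, `[CH2:8]=[O:4]`, and the primary alcohol `CC(C)([CH2:2][OH:1])c1cccc(Cl)c1`, in which C2 now bears the former H8 as a second hydrogen and O1 bears the former H4. In this class two molecules meet at the saddle point; its barriers here are measured from the separated molecules, at B3LYP-D3(BJ)/def2-SVP, gas phase, on that level's own geometries and harmonic frequencies. A barrier with zero-point energy is the electronic barrier plus the change in the energy that vibrations retain at absolute zero. This step's barrier goes from 21.5 kcal/mol in electronic energy to 19.3 kcal/mol with zero-point energy: by -2.2 kcal/mol. 131 steps counted for the class: a median correction of -2.4 kcal/mol, four in five between -2.9 kcal/mol and -2.0 kcal/mol; this step's correction lies inside that range. On a further step of the class take 2.4 kcal/mol off the electronic barrier and keep a margin of 0.5 kcal/mol: that held in at least four of five counted steps. Checked on this step itself: 19.1 kcal/mol from the rule, 19.3 kcal/mol from the calculation, a distance of 0.2 kcal/mol, inside the margin. B3LYP-D3(BJ)/def2-SVP puts this step's electronic barrier too low: on the same geometries ωB97M-V/def2-TZVP gives 30.5 kcal/mol.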